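`Brc1ccc(-c2cc[n:3][c:4]([N:2]=[N+:8]=[N-:1])c2)cc1`

Look at the drawing first, before any energy. C4 is a ring carbon and carries the azide group through N2. From N2 the chain runs on to N8 and ends at N1, the free end. Right beside C4 in the same ring stands the ring nitrogen N3. The bromophenyl group stands on the ring carbon opposite N3. Here is the step: `Brc1ccc(-c2cc[n:3][c:4]([N:2]=[N+:8]=[N-:1])c2)cc1>>Brc1ccc(-c2cc[n:3]3[n:1][n:8][n:2][c:4]3c2)cc1`. What do you read off it? N3-N1 is the new bond. The product carries a five-membered ring of four nitrogens and one carbon, fused to the six-membered ring.

As drawn, from left to right, this step is an azide-tetrazole ring closure.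

What is open? How high is the saddle point between these two structures? Is that height one number, once you change the kind of energy or the level? And where does the step end?

First, the convention: unless something else is named, an energy here is an electronic energy at ωB97M-V/def2-TZVP on geometries from B3LYP-D3(BJ)/def2-SVP in the gas phase, and a barrier is counted from the reactant at its lowest located minimum. For this step the calculation finds a barrier of 20.2 kcal/mol in electronic energy above the reactant at its lowest located minimum at ωB97M-V/def2-TZVP//B3LYP-D3(BJ)/def2-SVP in the gas phase.

Now go through the kinds of energy. Add zero-point energy and you have a barrier of 19.6 kcal/mol in electronic energy with zero-point energy above the reactant at its lowest located minimum at ωB97M-V/def2-TZVP//B3LYP-D3(BJ)/def2-SVP in the gas phase. What about enthalpy? Here you get a barrier of 19.0 kcal/mol in enthalpy above the reactant at its lowest located minimum at ωB97M-V/def2-TZVP//B3LYP-D3(BJ)/def2-SVP in the gas phase. At the level of the geometries, going from electronic energy to enthalpy at B3LYP-D3(BJ)/def2-SVP in the gas phase lowers the barrier, counted from the reactant at its lowest located minimum, by 1.2 kcal/mol. And free energy? The saddle point stands at a barrier of 20.5 kcal/mol in free energy (harmonic, 1 atm) above the reactant at its lowest located minimum at ωB97M-V/def2-TZVP//B3LYP-D3(BJ)/def2-SVP in the gas phase.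

The treatment of low modes after Grimme gives each vibration an entropy between that of a harmonic oscillator and that of a free rotor, closer to the rotor the softer the vibration, and it leaves zero-point energy and enthalpy harmonic. With that treatment you have a barrier of 20.3 kcal/mol in free energy (low modes after Grimme, 1 atm) above the reactant at its lowest located minimum at ωB97M-V/def2-TZVP//B3LYP-D3(BJ)/def2-SVP in the gas phase.

Does the standard state matter? The harmonic treatment gives a barrier of 20.5 kcal/mol in free energy (harmonic, 1 M) above the reactant at its lowest located minimum at ωB97M-V/def2-TZVP//B3LYP-D3(BJ)/def2-SVP in the gas phase. The treatment of low modes gives a barrier of 20.3 kcal/mol in free energy (low modes after Grimme, 1 M) above the reactant at its lowest located minimum at ωB97M-V/def2-TZVP//B3LYP-D3(BJ)/def2-SVP in the gas phase.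

Now hold the structures and vary the level. What do you see side by side? Keeping the structures of the saddle point and of the minima on both sides as B3LYP-D3(BJ)/def2-SVP gave them, the barrier in electronic energy above the reactant at its lowest located minimum in the gas phase is 20.7 kcal/mol at B3LYP-D3(BJ)/def2-SVP, 17.9 kcal/mol at B3LYP-D3(BJ)/6-31G(d), 23.7 kcal/mol at M06-2X/def2-TZVP, 20.1 kcal/mol at PBE0-D3(BJ)/def2-TZVP and 20.2 kcal/mol at ωB97M-V/def2-TZVP.

Take the level of the geometries as your reference, one comparison at a time. First, in electronic energy in the gas phase, the change from B3LYP-D3(BJ)/def2-SVP to B3LYP-D3(BJ)/6-31G(d)//B3LYP-D3(BJ)/def2-SVP lowers the barrier, counted from the reactant at its lowest located minimum, by 2.7 kcal/mol. Next, in electronic energy in the gas phase, the change from B3LYP-D3(BJ)/def2-SVP to M06-2X/def2-TZVP//B3LYP-D3(BJ)/def2-SVP raises the barrier, counted from the reactant at its lowest located minimum, by 3.0 kcal/mol. Then, in electronic energy in the gas phase, the change from B3LYP-D3(BJ)/def2-SVP to PBE0-D3(BJ)/def2-TZVP//B3LYP-D3(BJ)/def2-SVP moves the barrier, counted from the reactant at its lowest located minimum, by 0.6 kcal/mol, which counts as about the same.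

Where does the step lead?

The step has a reaction energy in electronic energy between the minima at the two ends of the path at B3LYP-D3(BJ)/def2-SVP in the gas phase that comes to 1.5 kcal/mol.

The same step has a reaction energy in electronic energy between the minima at the two ends of the path at ωB97M-V/def2-TZVP//B3LYP-D3(BJ)/def2-SVP in the gas phase that comes to -4.0 kcal/mol.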